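Of the bonds to make and break in `C[Si](C)(C)C[C:7](=[CH2:5])[CH-:9][N+:4]#[C:6]C>>C[Si](C)(C)C[C:7]1=[CH:9][N:4]=[C:6](C)[CH2:5]1`, C6-C5 is the one to make, and the set to break is empty. The step drawn here, read from left to right, is a 1,5-electrocyclisation of a C-vinyl nitrile ylide.

The reactant `[CH2:5]=[C:7]([CH-:9][N+:4]#[C:6]C)C[Si](C)(C)C` is an open chain with formal charges of both signs, and its reacting atoms are the run C5, C7, C9, N4, C6. C5 is a terminal methylene carbon with two hydrogens, double-bonded to C7. C7 carries the trimethylsilylmethyl group and a single bond to C9. C9 bears one hydrogen and the negative charge, and it is bonded to N4. N4 bears the positive charge and is triple-bonded to C6, and C6 carries a methyl group. The product `C[C:6]1=[N:4][CH:9]=[C:7](C[Si](C)(C)C)[CH2:5]1` is neutral and has a five-membered ring made of C5, C7, C9, N4 and C6. The new bond C6-C5 closes that ring, joining the methyl-bearing carbon to the methylene end. C7-C5 drops to a single bond, and C9-C7 rises to a double bond. C6-N4 is a double bond on the product side, where the reactant has a triple bond.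

Only the level of the energy changes: the geometries are those of B3LYP-D3(BJ)/def2-SVP; the energies are electronic, in the gas phase; each reaction energy is taken between the reactant and the product, each at its lowest located minimum. From B3LYP-D3(BJ)/def2-SVP to ωB97M-V/def2-TZVP this step's reaction energy goes from -39.6 kcal/mol to -48.5 kcal/mol, a shift of -8.9 kcal/mol. Among the 99 steps counted for this class, the median shift is -8.9 kcal/mol, with eight of ten between -9.8 kcal/mol and -7.5 kcal/mol; this step, one of those counted, lies inside that span. For a further step in this class, the estimate of the reaction energy at ωB97M-V/def2-TZVP is the value at B3LYP-D3(BJ)/def2-SVP less 8.9 kcal/mol, give or take 1.4 kcal/mol, as far as that span reaches from the median; the margin is on the shift between the two levels alone, not on how accurate either level is. Worked on this step, -39.6 kcal/mol less 8.9 kcal/mol makes -48.5 kcal/mol: the value at ωB97M-V/def2-TZVP, to the tenth.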